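How high is the barrier when a rhodium centre takes an aryl carbon away from its hydrogen? The case runs as follows: `[Rh+2:5]<-1<-2<-3<-4(<-[c]5([c]4([c]1([c-]2(C)[c]35C)C)C)C)([O:6]C(=[O:3])C)<-[n:1]1c(SCC(=O)O)nc(OCC(=O)O)nc1-c1cccc[cH:4]1>>[Rh+2:5]<-1<-2<-3<-4<-5(<-[c]6(C)[c]4(C)[c]1(C)[c]3([c-]62C)C)([c:4]1ccccc1-c1[n:1]5c(SCC(=O)O)nc(n1)OCC(O)=O)<-[O:6]=C([OH:3])C`. In kind, the step is a metalation of an aromatic carbon by rhodium, with the proton passed to a bound carboxylate. Arrows in the drawing mark atoms through which ligands lend electrons to the metal, and arrows from neighbouring carbons stand together for one side-on hold. A neural network potential named OrbMol v2 supplied both geometries and energies.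

In the starting complex Rh5 bears pentamethylcyclopentadienyl and acetate. A further hold comes from N1, a nitrogen of a triazine ring. The carbon on one side of N1 carries a thioether arm, and the carbon on the other side carries a phenyl ring. The last ring carbon, between the remaining ring nitrogens, carries an ether arm. Each arm ends in a carboxylic acid, and neither arm takes part in the change. C4 is the ortho carbon of the phenyl ring and holds H4. O6 is the acetate oxygen attached to Rh5, and O3 is the other acetate oxygen. By the drawing, Rh5-C4 and H4-O3 form, and C4-H4 breaks. The drawing of the finish therefore holds a five-membered ring of Rh5, N1, the triazine carbon, the phenyl carbon attached to it, and C4. Acetic acid now sits on the metal through O6.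

The drawing leaves some matters open. Where does C4 stand before the hydrogen moves? Does H4 travel from C4 to O3 along a line or a bent path? Do N1 and O6 keep their hold on the metal throughout?

At the start C4 touches Rh5, although the drawing gives no bond. At the outset Rh5-C4 is 2.65 Å, at the top 2.25 Å, at the finish 2.04 Å. C4-H4 moves from 1.10 Å at the outset to 1.31 Å at the top, and H4-O3 moves from 1.34 Å at the top to 0.98 Å at the finish. The angle C4-H4-O3 is 163° at the top. Rh5-N1 moves from 2.14 Å at the outset to 2.13 Å at the top and to 2.11 Å at the finish. Rh5-O6 is 2.09 Å at the top, against 2.03 Å at the outset and 2.17 Å at the finish. The angle O6-Rh5-C4 measures 101° at the top, and at the top the angle N1-Rh5-C4 is 76°, at the finish 78°.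

The energies come last, and the footing needs stating first. OrbMol v2 aims to copy ωB97M-V/def2-TZVPD; a small network trained at this level on similar steps corrected the electronic energies. The complex is a singly charged cation, taken without a counterion. Gas-phase electronic energy is meant, measured from the starting minimum. The step costs an activation barrier of 5.7 kcal/mol. The barrier belongs to a single starting conformer. Where does the finish lie against the start? The second minimum sits 12.3 kcal/mol below the first, which leaves a return barrier of 18.0 kcal/mol. Opening the carboxylate chelate comes before this step and is not in the barrier. Zero-point energy is not part of the electronic energies, while a hydrogen moves in this step.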